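Question: which bonds change in the step `C=[C:2](C)[C:4](C)(O)[C-:5]=[NH2+:6]>>C=[C:2](C)/[C:5]([NH2:6])=[C:4](/C)O`, and how high is its barrier? As drawn, C4 is a quaternary carbon that carries a methyl group, a hydroxyl group, C5 and the isopropenyl group, which is attached through C2. Next to it, C5 bears a formal negative charge and is double-bonded to N6, which bears a formal positive charge and two hydrogens. A carbon-carbon bond forms, a carbon-carbon bond breaks, a carbon-carbon single bond becomes a double bond and a carbon-nitrogen double bond becomes a single bond: this step and the other members of its class, steps that start from one molecule, taken from a public data set and computed anew, share this pattern of bonds. The class takes in which changing bonds share an atom and leaves out all else in a structure; in size the members go up to 9 non-hydrogen atoms. The reactant is a single open-chain molecule. Its chain runs from the methylene end through C2 to C4, and from C4 through C5 to N6. C2 carries the methylene end and a methyl group, and C4 is its third neighbour. C5 has two neighbours, C4 and N6, and carries no hydrogen. In the step, C4-C2 breaks and C5-C2 forms, which moves the isopropenyl group from C4 to the neighbouring C5. C5-N6 drops to a single bond, and C4-C5 rises to a double bond. The product is neutral as drawn: C5 now bears an amino group and the isopropenyl group, while C4 bears its methyl and hydroxyl groups across the new double bond. At the saddle point, C2, C4 and C5 form a three-membered ring, with N6 outside it. One level throughout, B3LYP-D3(BJ)/def2-SVP, gas phase, geometries and harmonic frequencies included; in this class one molecule passes through the saddle point; each barrier is taken from the minimum at the reactant end of the path. The zero-point energy is the vibrational energy left at absolute zero; the saddle point's share less the starting point's is added to the electronic barrier. In electronic energy the barrier is 28.0 kcal/mol, with zero-point energy 26.3 kcal/mol: this step's correction comes to -1.7 kcal/mol. 114 steps of the class are counted: their median correction is -1.7 kcal/mol, and four of five run from -2.2 kcal/mol to -1.3 kcal/mol; this step's correction lies inside that range. The rule to carry over: electronic barrier less 1.7 kcal/mol gives the barrier with zero-point energy, within 0.5 kcal/mol for at least four in five counted steps. Checked on this step itself: 26.3 kcal/mol from the rule, 26.3 kcal/mol from the calculation, a distance of 0.0 kcal/mol, inside the margin.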